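`[C:5]([CH:8]1[CH2:9][CH2:2][N:4]([CH2:3][CH2:6]1)[C:1]1[S:7]/C(=C2\C(=O)N(c3c2cccc3)CCCC)C(=O)N=1)(=O)N`

The moving part is the six-membered ring C2-C9-C8-C6-C3-N4 of this molecule: `[C:5]([CH:8]1[CH2:9][CH2:2][N:4]([CH2:3][CH2:6]1)[C:1]1[S:7]/C(=C2\C(=O)N(c3c2cccc3)CCCC)C(=O)N=1)(=O)N`. No bond forms or breaks: this is a piperidine ring leaving its chair. Ring atom N4 is bonded to C1 of the thiazolone, where C1 also bears S7 and a ring nitrogen, and C8 carries the carboxamide through C5. The butyl chain sits on the nitrogen of the fused ring system, several bonds from the moving ring. C5 on C8 is equatorial in the starting chair. The source of both geometries and energies is OrbMol v2, which is a neural network potential.

The forecaster started from the saturated six-membered ring and took the chair-to-twist path of a cyclohexane-like ring as its baseline. It then judged that the lone pair of N4 was delocalised into C1 and onward into the electron-poor thiazolone and its oxindole-type acceptor, which left N4 nearly planar with strong partial double-bond character to C1. A flattened nitrogen, it reasoned, carried less torsional strain about the bonds to C2 and C3 and suited the flat segments of a half-chair-like transition state, so both the barrier and the twist form were taken to be slightly less penalised. It weighed against this the contacts of C2 and C3 with S7 on one side and the ring nitrogen on the other, and decided that puckering changed them only modestly while the conjugation survived. The carboxamide, it supposed, could take a pseudo-equatorial site in a twist form at little steric cost, perhaps with a small electrostatic gain towards the polarised N4 region, though a true internal hydrogen bond seemed unlikely. The butyl chain and the fused aromatic system were assigned no role. It settled on a barrier slightly below the cyclohexane value and an endpoint somewhat under the cyclohexane twist form.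

The ring sets out as a chair and ends as a boat-like form. The step stops before the inverted chair, which was not computed. In the chair the total pucker of the ring is 0.56 Å, at the saddle point 0.61 Å, in the boat-like form 0.75 Å. The potential was fitted to ωB97M-V/def2-TZVPD. In the chair the angle sum at N4 is about 360°, at the transition state 360°, in the boat-like form about 360°. The twist about C1-N4 (zero when flat) measures about 0° in the transition state. Energies are gas-phase electronic energy, measured from the starting form, unless said otherwise. The step has a barrier of 6.1 kcal/mol in electronic energy. The barrier belongs to a single initial conformer. On the barrier in electronic energy the forecaster named 9.5 kcal/mol, which is 3.4 kcal/mol too high. With thermal terms added, the step costs a barrier of 6.5 kcal/mol in free energy at 298 K, low modes after Grimme. The end lies 3.1 kcal/mol above the start in electronic energy. The forecast of 4.5 kcal/mol for end minus start in electronic energy came out 1.4 kcal/mol too high. In free energy at 298 K, end minus start is 3.3 kcal/mol.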